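`C=C/[CH:2]=[N+:6](/C)[O-:8].C[C:9](C1CC1)=[CH2:7]`

Let's start with the ring on the board: at the transition state the reacting atoms C2, N6, O8, C9 and C7 form a ring of five atoms. Here is the step as drawn, with those labels on the atoms: `C=C/[CH:2]=[N+:6](/C)[O-:8].C[C:9](C1CC1)=[CH2:7]>>C=C[C@@H:2]1[N:6](C)[O:8][C@@:9](C)(C2CC2)[CH2:7]1`. As drawn, from left to right, this step is a 1,3-dipolar cycloaddition of a nitrone to an alkene.

Take the left side atom by atom. In the first partner, C2 carries a vinyl group and a double bond to N6, and N6 carries a methyl group and is bonded to O8. In the second partner, C7 is a methylene end, double-bonded to C9, and C9 carries a methyl group and a cyclopropyl group. Now the right side. Two bonds form, C2-C7 and O8-C9. C2-N6 drops to a single bond, and so does C7-C9. N6-O8 is drawn as a single bond on both sides of the arrow. Walking round the new ring, we go from C2 to N6, to O8, to C9, to C7 and back to C2. The vinyl group stays on C2, the methyl group stays on N6, and C9 keeps its methyl and cyclopropyl groups. The transition state we follow is the exo one, and the reference group on the alkene is the methyl group on C9.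

We need two conventions on the board. Energies are given in electronic energy at B3LYP-D3(BJ)/def2-SVP in the gas phase and a barrier is counted from the complex of the two partners, unless something else is named. By bond order is meant the Wiberg bond order in the IAO basis, by charge the IAO charge. The path has a single stage.

Let's walk it from the reactant end and keep our eyes on the pairs C2 with C7 and O8 with C9. Partway along, what do C2-C7 and O8-C9 measure, and what bond orders do they carry? 49% of the way along the stretch of the path in which the bonds change, the electronic energy at B3LYP-D3(BJ)/def2-SVP in the gas phase lies 19.0 kcal/mol above the complex of the two partners; C2-C7 measures 2.16 Å (bond order 0.40), O8-C9 measures 2.10 Å (0.33).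

Where does the transition state lie? The transition state comes at 51% of the stretch of the path in which the bonds change. How far have the bond changes come there? Judged by how far the bond changes have come at the transition state, 41% on average (under 40% early, over 60% late), the transition state is central; the per cent of the stretch says where it lies on the way, which is another measure.

How high is the climb to it? The calculation gives a barrier of 19.0 kcal/mol above the complex of the two partners, in electronic energy at B3LYP-D3(BJ)/def2-SVP in the gas phase. Right beside it stands a barrier of 21.2 kcal/mol above the complex of the two partners, in electronic energy at ωB97M-V/def2-TZVP//B3LYP-D3(BJ)/def2-SVP in the gas phase.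

Staying with the same four atoms, C2, C7, O8 and C9, we go on along the path. What do C2-C7 and O8-C9 measure further on? 74% of the way along the stretch of the path in which the bonds change, the electronic energy at B3LYP-D3(BJ)/def2-SVP in the gas phase lies 10.8 kcal/mol above the complex of the two partners; C2-C7 measures 1.84 Å (bond order 0.76), O8-C9 measures 1.88 Å (0.60). The point at 74% of that stretch is not the path's end: its energy stands 23.3 kcal/mol above the minimum at the product end of the path. The calculation has a reaction energy of -12.5 kcal/mol between the minima at the two ends of the path, in electronic energy at B3LYP-D3(BJ)/def2-SVP in the gas phase.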